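`Cl[C:7]([CH:3]=[CH2:4])=[CH2:5].N#C[C:9](C#N)=[CH2:8]`

Notes to self. One position varies in this series: C7 of the diene, and eight groups are tried there: chloro, ethyl, fluoro, cyclopropyl, acetoxy, methyl, bromo and trifluoromethyl. Chloro serves as the worked case: `Cl[C:7]([CH:3]=[CH2:4])=[CH2:5].N#C[C:9](C#N)=[CH2:8]>>N#C[C:9]1(C#N)[CH2:4][CH:3]=[C:7](Cl)[CH2:5][CH2:8]1`. The partner, `[CH2:8]=[C:9](C#N)C#N`, stays the same throughout: C9 carries two cyano groups and C8 is a methylene end.

Shared by every member: two new bonds form, C4-C9 and C5-C8, and no sigma bond breaks. C3-C7 rises to a double bond, while C4-C3, C7-C5 and C9-C8 each drop to a single bond. The reacting atoms form a ring of six atoms at the transition state in each case, so ring size gives no way to sort them.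

What differs sits on C7 alone. That carbon is bonded to C5, which takes a new bond, and to C3, which carries C4, the other atom that takes one. Sorting by the atom attached to C7 gives three groups. Fluoro, chloro and bromo put a halogen there. Acetoxy puts an oxygen there, and that oxygen carries the acetyl part. Methyl, ethyl, cyclopropyl and trifluoromethyl put a carbon there. In cyclopropyl that carbon belongs to a ring of three, and in trifluoromethyl it bears three fluorines.

Open questions: how high are the barriers, and which other quantity changes along with them?

Energies now. Here the level is ωB97M-V/def2-TZVP//B3LYP-D3(BJ)/def2-SVP in the gas phase, energies are told in electronic energy and a barrier is measured from the separated molecules, save where something else is named. The lowest barrier in electronic energy above the separated molecules at ωB97M-V/def2-TZVP//B3LYP-D3(BJ)/def2-SVP in the gas phase in the series is 9.6 kcal/mol, for the cyclopropyl member. The highest barriers in electronic energy above the separated molecules at ωB97M-V/def2-TZVP//B3LYP-D3(BJ)/def2-SVP in the gas phase in the series are about the same: 14.7 kcal/mol for the trifluoromethyl member, 14.1 kcal/mol for the fluoro member, 13.9 kcal/mol for the bromo member and 13.8 kcal/mol for the chloro member. For two of the remaining members, the barrier in electronic energy above the separated molecules at ωB97M-V/def2-TZVP//B3LYP-D3(BJ)/def2-SVP in the gas phase for the acetoxy member, 11.4 kcal/mol, is lower than that for the methyl member, 12.7 kcal/mol. Then there is a barrier for the ethyl member of 12.0 kcal/mol in electronic energy above the separated molecules at ωB97M-V/def2-TZVP//B3LYP-D3(BJ)/def2-SVP in the gas phase. The whole series spans a range of 5.1 kcal/mol between the lowest and the highest value of the barrier in electronic energy above the separated molecules at ωB97M-V/def2-TZVP//B3LYP-D3(BJ)/def2-SVP in the gas phase in the series.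

Next, the atom that carries the group. Bond orders are Wiberg bond orders in the IAO basis and charges are IAO charges, at B3LYP-D3(BJ)/def2-SVP. In rising order of the charge on C7 at the reactant end of the path: the trifluoromethyl member, -0.04 e, and the bromo member, -0.03 e, about the same; the chloro member, 0.01 e, and the cyclopropyl member, 0.03 e, and the ethyl member, 0.03 e, and the methyl member, 0.03 e, about the same; the acetoxy member, 0.19 e; the fluoro member, 0.28 e. Across the series the barrier in electronic energy above the separated molecules at ωB97M-V/def2-TZVP//B3LYP-D3(BJ)/def2-SVP in the gas phase shows no usable straight-line relation with the charge on C7 at the reactant end of the path.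

What about the transition states themselves? The transition state is early in all eight members. Which of the two new bonds has come further? At the transition state of the chloro member, C4-C9 is less advanced than C5-C8, with C4-C9 at 2.80 Å and C5-C8 at 1.99 Å at the transition state of the chloro member. Two other saddle points carry C4-C9 at 2.83 Å and C5-C8 at 1.99 Å at the transition state of the cyclopropyl member and C4-C9 at 2.66 Å and C5-C8 at 2.02 Å at the transition state of the trifluoromethyl member.

One quantity remains: the reaction energies, taken group by group as sorted above. In the calculation, the halogens come to a reaction energy for the fluoro member of -47.1 kcal/mol in electronic energy between the separate, relaxed molecules of the two sides at ωB97M-V/def2-TZVP//B3LYP-D3(BJ)/def2-SVP in the gas phase, a reaction energy for the chloro member of -48.0 kcal/mol in electronic energy between the separate, relaxed molecules of the two sides at ωB97M-V/def2-TZVP//B3LYP-D3(BJ)/def2-SVP in the gas phase and a reaction energy for the bromo member of -48.0 kcal/mol in electronic energy between the separate, relaxed molecules of the two sides at ωB97M-V/def2-TZVP//B3LYP-D3(BJ)/def2-SVP in the gas phase. The oxygen-bound group has a reaction energy for the acetoxy member of -49.9 kcal/mol in electronic energy between the separate, relaxed molecules of the two sides at ωB97M-V/def2-TZVP//B3LYP-D3(BJ)/def2-SVP in the gas phase. With carbon on C7 there are a reaction energy for the methyl member of -48.8 kcal/mol in electronic energy between the separate, relaxed molecules of the two sides at ωB97M-V/def2-TZVP//B3LYP-D3(BJ)/def2-SVP in the gas phase and a reaction energy for the ethyl member of -49.1 kcal/mol in electronic energy between the separate, relaxed molecules of the two sides at ωB97M-V/def2-TZVP//B3LYP-D3(BJ)/def2-SVP in the gas phase. The other two carbon groups bring a reaction energy for the cyclopropyl member of -49.4 kcal/mol in electronic energy between the separate, relaxed molecules of the two sides at ωB97M-V/def2-TZVP//B3LYP-D3(BJ)/def2-SVP in the gas phase and a reaction energy for the trifluoromethyl member of -49.4 kcal/mol in electronic energy between the separate, relaxed molecules of the two sides at ωB97M-V/def2-TZVP//B3LYP-D3(BJ)/def2-SVP in the gas phase. Does the reaction energy go along with the barrier here? Among the eight members, in every pair that differs in both, the lower barrier in electronic energy above the separated molecules at ωB97M-V/def2-TZVP//B3LYP-D3(BJ)/def2-SVP in the gas phase goes with the lower reaction energy between the separate, relaxed molecules of the two sides; in nine further pairs the barrier differs though the reaction energy does not.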